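At the reactant end of the path, no bond has started to change, and the structures set out what must happen: `[CH:8]#[N+:2][O-:3].COC(=O)C1=CC(=O)[CH:7]=[CH:9]C1=O>>COC(=O)C1=CC(=O)[C@@H:7]2[CH:8]=[N:2][O:3][C@@H:9]2C1=O`. The step drawn here, read from left to right, is a 1,3-dipolar cycloaddition of a nitrile oxide to an alkene.

The left partner is a chain of three atoms: C8 carries one hydrogen and is drawn with a triple bond to N2, which bears a formal positive charge, and N2 is bonded to O3, which bears a formal negative charge. The right partner is a six-membered ring with two ketone carbonyl groups and two ring double bonds. One of these double bonds carries the ester group on one of its carbons. The other is C7-C9, and each of its two carbons bears one hydrogen. C7 and C9 each stand next to a ring carbonyl carbon.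

Two bonds form, C8-C7 and O3-C9. C7-C9 drops to a single bond. The link C8-N2 is drawn triple on the left and double on the right. The ester group, both ketone carbonyl groups and the second ring double bond stand unchanged in the drawn product. That product has a five-membered ring containing one nitrogen and one oxygen, and it shares an edge with the six-membered ring.

The setting, unless another is named: electronic energy, B3LYP-D3(BJ)/def2-SVP, the gas phase, with a barrier measured from the complex of the two partners. Bond orders are Wiberg bond orders in the IAO basis and charges are IAO charges.

The pairs to look at on the path are C8 and C7, and O3 and C9: at 24% of the stretch of the path in which the bonds change, the electronic energy at B3LYP-D3(BJ)/def2-SVP in the gas phase is 12.0 kcal/mol above the complex of the two partners, with C8-C7 at 2.29 Å (bond order 0.19), O3-C9 at 2.42 Å (0.14).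

Where does the transition state lie? 35% of the stretch of the path in which the bonds change lies before the transition state.

How far have the two forming bonds changed at that saddle point? The two forming bonds have made 29% of their change in bond order at the transition state, on average: by that measure (under 40% early, over 60% late) it is early; where it lies on the way, in per cent of the stretch, is another measure.

How high does the transition state stand? The calculation finds a barrier of 13.2 kcal/mol at B3LYP-D3(BJ)/def2-SVP in the gas phase, in electronic energy, above the complex of the two partners. Beside it stands a barrier of 16.0 kcal/mol at ωB97M-V/def2-TZVP//B3LYP-D3(BJ)/def2-SVP in the gas phase, in electronic energy, above the complex of the two partners. The path runs in one stage.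

What do C8-C7 and O3-C9 look like at a point beyond the transition state? At 75% of the stretch of the path in which the bonds change, the electronic energy at B3LYP-D3(BJ)/def2-SVP in the gas phase is 7.4 kcal/mol below the complex of the two partners, with C8-C7 at 1.60 Å (bond order 0.88), O3-C9 at 1.96 Å (0.60). At 75% of that stretch the path is not yet at its end: the energy there lies 20.0 kcal/mol above the minimum at the product end of the path. The computed step has a -27.4 kcal/mol reaction energy at B3LYP-D3(BJ)/def2-SVP in the gas phase, in electronic energy, between the minima at the two ends of the path. With the geometries unchanged, a better level, ωB97M-V/def2-TZVP, gives this step a reaction energy of -36.4 kcal/mol.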